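Which quantity changes from member to member along with the barrier, when the only thing swapped is one group beside the reacting ring carbon?

I start with one structure and read it atom by atom. Take the acetyl member: `CS[C:6](=[S:8])[O:7][c:3]1ccccc1C(C)=O>>CS[C:6]([S:8][c:3]1ccccc1C(C)=O)=[O:7]`. C3 is a ring carbon. It carries O7. O7 is bonded to C6. C6 is double-bonded to S8 and also carries a sulfur with a methyl group. On the product side, C3 is bonded to S8 and C6 is double-bonded to O7. I write down the bond changes one by one. C3-S8 forms. C3-O7 breaks. O7-C6 rises to a double bond. C6-S8 drops to a single bond. The ring carbon changes partner within one molecule. The sulfur with the methyl group stays on C6. I commit to this frame for all five members: the labels C3, O7, C6 and S8 mean the same atoms in each of them.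

What differs? One group, and I locate it. In every member it stands on the ring carbon directly bonded to C3. I sort the members by the atom that joins this group to the ring. Two join through a carbonyl carbon: the acetyl member above and the trifluoroacetyl member, `CSC(=S)Oc1ccccc1C(=O)C(F)(F)F`. Those two differ at the carbon beyond the carbonyl, with three hydrogens in the one and three fluorines in the other. One joins through a methylene carbon that carries an ester oxygen: the acetoxymethyl member, `CSC(=S)Oc1ccccc1COC(C)=O`. One joins through oxygen: the methoxy member, `COc1ccccc1OC(=S)SC`. One joins through nitrogen, with a formal positive charge on that nitrogen and a formal negative charge on one of its oxygens: the nitro member, `CSC(=S)Oc1ccccc1[N+](=O)[O-]`. That is my sorting: four kinds of joining atom, five members.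

Now my questions, one at a time. How high is each barrier? Does the energy of the whole reaction move with it? Do the distances at the transition state move with it? How far has each bond come?

Energies enter here, and I fix their terms: what follows is electronic energy at ωB97M-V/def2-TZVP on geometries from B3LYP-D3(BJ)/def2-SVP in the gas phase, with each barrier counted from the reactant at its lowest located minimum, wherever nothing else is named.

The climb comes first. The calculation places the members in rising order of the barrier in electronic energy above the reactant at its lowest located minimum at ωB97M-V/def2-TZVP//B3LYP-D3(BJ)/def2-SVP in the gas phase: the nitro member, 36.2 kcal/mol, and the trifluoroacetyl member, 36.4 kcal/mol, about the same; the acetyl member, 39.4 kcal/mol; the methoxy member, 43.1 kcal/mol, and the acetoxymethyl member, 43.2 kcal/mol, about the same. The computed values span a range of 7.0 kcal/mol between the lowest and the highest value of the barrier in electronic energy above the reactant at its lowest located minimum at ωB97M-V/def2-TZVP//B3LYP-D3(BJ)/def2-SVP in the gas phase in the series.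

Now I set product against reactant for each member. The computed values come in rising order of the reaction energy in electronic energy between the reactant and the product, each at its lowest located minimum at ωB97M-V/def2-TZVP//B3LYP-D3(BJ)/def2-SVP in the gas phase: the methoxy member, -15.3 kcal/mol; the nitro member, -14.1 kcal/mol, and the trifluoroacetyl member, -14.0 kcal/mol, and the acetoxymethyl member, -13.7 kcal/mol, about the same; the acetyl member, -11.9 kcal/mol.

Does the reaction energy go along with the barrier here?

Among the five members, in four of the six pairs that differ in both, the lower barrier in electronic energy above the reactant at its lowest located minimum at ωB97M-V/def2-TZVP//B3LYP-D3(BJ)/def2-SVP in the gas phase goes with the higher reaction energy between the reactant and the product, each at its lowest located minimum, in the other two with the lower: the two do not go one way together; in two further pairs the barrier differs though the reaction energy does not.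

Next I go to the transition state and read the forming bond. How long is C3-S8 there in each member? In rising order of the length of C3-S8 at the transition state: the nitro member, 2.17 Å, and the trifluoroacetyl member, 2.18 Å, about the same; the acetyl member, 2.24 Å; the acetoxymethyl member, 2.31 Å, and the methoxy member, 2.31 Å, about the same.

Does this distance go along with the barrier?

Among the five members, in every pair that differs in both, the lower barrier in electronic energy above the reactant at its lowest located minimum at ωB97M-V/def2-TZVP//B3LYP-D3(BJ)/def2-SVP in the gas phase goes with the shorter C3-S8 distance at the transition state.

Then I read the breaking bond, C3-O7. In rising order of the length of C3-O7 at the transition state: the nitro member, 1.76 Å, and the trifluoroacetyl member, 1.78 Å, about the same; the acetyl member, 1.82 Å; the acetoxymethyl member, 1.87 Å, and the methoxy member, 1.87 Å, about the same.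

And does that distance go along with the barrier?

Among the five members, in every pair that differs in both, the lower barrier in electronic energy above the reactant at its lowest located minimum at ωB97M-V/def2-TZVP//B3LYP-D3(BJ)/def2-SVP in the gas phase goes with the shorter C3-O7 distance at the transition state.

Now the bond orders. Bond orders are Wiberg bond orders in the IAO basis, at B3LYP-D3(BJ)/def2-SVP. How far has each bond come on its way to the product? I go through my sorting, one member at a time. I begin with the group joined through nitrogen: C3-S8 has covered 60% of the way to its product bond order at the transition state of the nitro member, and C3-O7 has covered 49% of the way to its product bond order. The trifluoroacetyl member is my next stop: C3-S8 has covered 60% of the way to its product bond order at the transition state of the trifluoroacetyl member, and C3-O7 has covered 49% of the way to its product bond order. The acetyl member shares its joining carbonyl carbon with that one: C3-S8 has covered 56% of the way to its product bond order at the transition state of the acetyl member, and C3-O7 has covered 52% of the way to its product bond order. The group joined through oxygen comes next: C3-S8 has covered 51% of the way to its product bond order at the transition state of the methoxy member, and C3-O7 has covered 56% of the way to its product bond order. That leaves the methylene carbon: C3-S8 has covered 51% of the way to its product bond order at the transition state of the acetoxymethyl member, and C3-O7 has covered 55% of the way to its product bond order. For this member the calculation also says that C3-O7 and C3-S8 are about equally far along at the transition state of the acetoxymethyl member.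

Where on the path does the transition state stand? The transition state is central in all five members.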